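`C[C:6]1=[CH:7]C=[C:9](C(=O)C(F)(F)F)[CH2:12][CH2:3]1.[CH2:11]=[CH2:8]`

Four bonds have to change here: H12-C11 and H3-C8 are to be made, H12-C12 and C3-H3 are to be broken, and you can find all four in the drawing: `C[C:6]1=[CH:7]C=[C:9](C(=O)C(F)(F)F)[CH2:12][CH2:3]1.[CH2:11]=[CH2:8]>>C[c:6]1[cH:7]c[c:9](C(=O)C(F)(F)F)[cH:12][cH:3]1.[CH3:11][CH3:8]`. As drawn, from left to right, this step is a transfer of two hydrogens from a dihydroarene to an alkene, drawn as one step.

What are the two molecules? The dihydroarene is `C[C:6]1=[CH:7]C=[C:9](C(=O)C(F)(F)F)[CH2:12][CH2:3]1`, a six-membered carbon ring with two double bonds. One of them is C6-C7. The other joins C9 to the unlabelled ring carbon between C7 and C9. C6 carries a methyl group, and C9 carries a trifluoroacetyl group. Where do the hydrogens come from? C12 and C3 are the two methylene carbons of the ring, and they are bonded to each other. C12 is also bonded to C9, and C3 to C6. Each of them bears two hydrogens: H12 is one of the pair on C12, and H3 is one of the pair on C3. The alkene is `[CH2:11]=[CH2:8]`, ethene, with a double bond C11-C8 and two hydrogens on each of these carbons.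

Which hydrogen goes where? H12 passes from C12 to C11, and H3 passes from C3 to C8. What is new in the products? The six-membered ring of `C[c:6]1[cH:7]c[c:9](C(=O)C(F)(F)F)[cH:12][cH:3]1` is a benzene ring, with one hydrogen left on each of C12 and C3. C11-C8 drops to a single bond, and in `[CH3:11][CH3:8]`, ethane, C11 and C8 each bear three hydrogens.

In the steps of this class two molecules meet at the saddle point; either barrier is a height above the separated molecules; energies, harmonic frequencies and geometries are from B3LYP-D3(BJ)/def2-SVP, gas phase. No vibration is ever at rest; what all of them keep at absolute zero is the zero-point energy, and its change enters the barrier. This step's correction, -2.5 kcal/mol, is the barrier with zero-point energy, 20.1 kcal/mol, less the electronic barrier, 22.6 kcal/mol. 50 of this class's steps give a median correction of -3.1 kcal/mol; their middle four fifths span -3.6 kcal/mol to -2.4 kcal/mol; the step told here lies inside that range. With 3.1 kcal/mol taken off, the electronic barrier met the barrier with zero-point energy within 0.7 kcal/mol in at least four of five counted steps; the same serves for a further step of the class. On this step the rule predicts 19.5 kcal/mol, the calculation finds 20.1 kcal/mol, 0.6 kcal/mol away, inside the margin.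

How often such an estimate holds was counted on some computed cases of the class; for further cases it may hold less often.

With the geometries unchanged, a better level, ωB97M-V/def2-TZVP, gives this step an electronic barrier of 33.5 kcal/mol.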